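Start with what the drawing shows. The reactant `C=[CH:3][CH:1](O)[CH:6](N)[CH:5]=O` is a short chain. C1 bears a hydroxyl group and the vinyl group, which hangs on through C3. Its neighbour C6 bears an amino group and the aldehyde carbon C5. The products are `N/[CH:6]=[CH:1]/O` and `C=[CH:3][CH:5]=O`. To get there, C1-C3 breaks and C6-C5 breaks, while C5-C3 forms. The link C1-C6 stays and rises to a double bond that holds both heteroatom groups. In plain terms the vinyl group hops from the carbinol carbon to the aldehyde carbon, and the chain splits into two molecules. The reacting atoms C1, C3, C5 and C6 form a ring of four atoms at the transition state.

What would one expect from the drawing alone? The forecaster reasoned that a small cyclic arrangement of this kind should be electronically awkward, and it expected a costly climb for that reason. The forecaster argued that cleaving the vinyl group from C1 should leave character on C1 that the hydroxyl group could stabilise, with further help expected from the amino group next door. It reasoned, mistakenly, that cutting the aldehyde carbon off as the opening move would get less such help, though the carbon left behind, C6, directly bears the amino group, a stronger donor than hydroxyl. The forecaster therefore expected C1-C3 to go ahead of C5-C3, and it pictured a single saddle point on a path that would fall into two recognisable stages. The forecaster thought that the saddle point should sit about midway along the path.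

Now the calculation, with two conventions to fix: what follows is electronic energy at B3LYP-D3(BJ)/def2-SVP in the gas phase wherever nothing else is named, with each barrier counted from the minimum at the reactant end of the path, and bond orders are Wiberg bond orders in the IAO basis and charges are IAO charges.

The place to look on the way up is the vinyl carbon C3, caught between its old partner and its new one: at 26% of the stretch of the path in which the bonds change the electronic energy at B3LYP-D3(BJ)/def2-SVP in the gas phase is 59.9 kcal/mol above the minimum at the reactant end of the path, with C5-C3 at 1.91 Å (bond order 0.34), C1-C3 at 1.81 Å (0.73), C6-C5 at 1.55 Å (0.90).

Where is the top? The transition state lies at 46% of the stretch of the path in which the bonds change. The cost of getting there comes out as a barrier of 73.5 kcal/mol in electronic energy above the minimum at the reactant end of the path at B3LYP-D3(BJ)/def2-SVP in the gas phase. A second energy on the same geometry shows a barrier of 76.5 kcal/mol in electronic energy above the minimum at the reactant end of the path at ωB97M-V/def2-TZVP//B3LYP-D3(BJ)/def2-SVP in the gas phase. As to the height, the blind forecast of 55.0 kcal/mol for the barrier in electronic energy above the minimum at the reactant end of the path at B3LYP-D3(BJ)/def2-SVP in the gas phase lies 18.5 kcal/mol under the calculated value. On where the saddle point sits, the blind forecast that the transition state would be central holds: judged by how far the bond changes have come, the transition state is central.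

Past the top, the bond to watch is the one that still ties the aldehyde carbon to the amino-bearing carbon: at 76% of the stretch of the path in which the bonds change the electronic energy at B3LYP-D3(BJ)/def2-SVP in the gas phase is 57.5 kcal/mol above the minimum at the reactant end of the path, with C5-C3 at 1.51 Å (bond order 0.97), C1-C3 at 2.44 Å (0.06), C6-C5 at 1.92 Å (0.38).

That leaves the question of sequence among the three bonds. For the new bond against the second cleavage, along the path C5-C3 changes before C6-C5. The two cleavages can also be set against each other: along the path C1-C3 changes before C6-C5. Regarding the departure of the vinyl group from C1 and its arrival at C5, the blind forecast that C1-C3 would change before C5-C3 along the path has the numbers leaning against it: the bond orders on the way up put C5-C3 slightly ahead, though not by enough on every measure for a firm call. The forecast that the path would run in two stages does not hold: along the path the bonds change in one stage.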